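In `c1ccc(cc1CSc1nnc(/[NH+:8]=[C:6](\C)c2ccc(cc2)F)s1)Cl.[nH:2]1cc[cH:3][c:7]1C.c1cccc(OP([O-])(Oc2ccccc2)=O)c1>>c1ccc(CSc2nnc(s2)[NH:8][C@@:6](c2ccc(cc2)F)(C)[C@H:3]2C=C[NH+:2]=[C:7]2C)cc1Cl.c1cccc(OP(=O)(Oc2ccccc2)[O-])c1`, one bond has to be made, C6-C3, and no bond is drawn as broken. The drawing shows an addition of an indole or pyrrole to an iminium ion, with a phosphate beside both. In the reactants, C6 carries a methyl group and a fluorophenyl ring and is double-bonded to N8. That nitrogen bears the positive charge, one hydrogen and a five-membered ring holding two nitrogens and one sulfur. C3 is a ring carbon of the pyrrole and bears a hydrogen. Its neighbour C7 carries the methyl group and is bonded to N2, the ring nitrogen. The drawn product differs in more than the new bond: C6-N8 turns into a single bond, C3-C7 becomes a single bond, and C7-N2 rises to a double bond. The positive charge is now drawn on N2. The diphenyl phosphate appears unchanged on both sides, with no bond to it drawn as forming or breaking.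

The drawings leave the saddle point itself open. Throughout, Wiberg bond orders come from GFN2-xTB. How far apart are C6 and C3 in the transition state, and what is the bond order between them? The optimised structure shows C6-C3 of length 2.09 Å in the transition state and a bond order of 0.37 for C6-C3. On the product side, the calculation returns C6-C3 of length 1.59 Å at the path's end. What of C6-N8, C3-C7 and C7-N2 in the transition state? They come with a bond order of 1.27 for C6-N8 in the transition structure, a bond order of 1.23 for C3-C7 and a bond order of 1.42 for C7-N2.

How high is the saddle point, and where does the step finish? For the energies, counting starts at the minimum on the reactant side, in gas-phase electronic energy, unless said otherwise; at the reactant end the molecules form one complex. Both geometries and energies were obtained with OrbMol v2 (a neural network potential). This step has a barrier of 10.5 kcal/mol. Beside it stands a reaction energy of 3.4 kcal/mol, from one end of the path to the other, where the products remain together as an ion pair. A single initial conformer underlies the barrier. The potential was trained to match ωB97M-V/def2-TZVPD. To match DFT on like steps, the energy of the saddle point was raised by four tenths of a kcal/mol.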